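The bonds that have to be made and broken between the labelled atoms are read from the drawn step: `C[C:1]1=[C:7](F)[C@H:4]2CC[C@@H:2]1[C:6]2=[O:3]>>C[C:1]1=[CH:2]CC[CH:4]=[C:7]1F.[C-:6]#[O+:3]`. The step drawn here, read from left to right, is a cheletropic loss of carbon monoxide from a cyclic ketone to a diene. C4-C6 and C2-C6 break, and C6 and O3 end as a separate molecule. No bond forms between atoms that are apart in the reactant. The reactant is a bridged bicyclic ketone: a six-membered carbon ring with a double bond C1-C7, spanned by the carbonyl carbon C6 as a one-atom bridge from C2 to C4. C1 carries the methyl group and C7 the fluorine. C2 and C4 each bear one hydrogen and are stereocentres as drawn. The ring product is a six-membered ring with two double bonds. C1-C2 rises to a double bond, C4-C7 rises to a double bond, and C7-C1 drops to a single bond. C2 and C4 are the two ends of the diene, and C1 and C7 are its inner carbons, with the methyl group and the fluorine side by side on them. The other product is carbon monoxide: C6-O3 rises to a triple bond, with a formal negative charge on C6 and a formal positive charge on O3. The class is one in which one molecule becomes two; energies, geometries and harmonic frequencies alike come from B3LYP-D3(BJ)/def2-SVP, gas phase; for both reaction energies the reactant side's energy is taken off the product side's: a difference between the separate, relaxed molecules of the two sides. This step has an electronic reaction energy of 9.0 kcal/mol; with zero-point energy it stands at 4.9 kcal/mol: a correction of -4.1 kcal/mol. Zero-point energy is what vibrations hold even at absolute zero; one molecule ends as two, so some vibrations have turned into free motion, and the product side holds less zero-point energy. Class aside, over 8,144 computed steps in which one molecule becomes two, none larger than 24 non-hydrogen atoms, the median of the corrections is -3.8 kcal/mol and four in five fall between -5.0 kcal/mol and -2.4 kcal/mol; a step of an unknown class can go by this: take 3.8 kcal/mol off its electronic reaction energy, give or take 1.4 kcal/mol. Within the class, over 454 counted steps, the correction has its median at -4.1 kcal/mol; -4.3 kcal/mol to -3.8 kcal/mol holds four of five; the step told here stands inside that range. The class's rule gives a further step's reaction energy with zero-point energy as its electronic reaction energy less 4.1 kcal/mol, give or take 0.3 kcal/mol (how far that range reaches from its median); neither margin says how accurate a reaction energy is at this level: each measures the spread of the correction. For this step the coarser estimate is 5.2 kcal/mol, the computed value 4.9 kcal/mol: 0.3 kcal/mol away, inside the coarser rule's margin of 1.4 kcal/mol. With the class's median, 9.0 kcal/mol less 4.1 kcal/mol, the estimate for this step, 4.9 kcal/mol, meets the computed value to the tenth; the nearer estimate is the class's.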